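`c1cc([C:3]([CH:9]=[C:8]=[O:10])=[O:7])ccn1.FC(F)(F)[CH:4]=[O:1]>>FC(F)(F)[C@H:4]1[O:7][C:3](c2ccncc2)=[CH:9][C:8](=[O:10])[O:1]1`

`c1cc([C:3]([CH:9]=[C:8]=[O:10])=[O:7])ccn1.C[CH:4]=[O:1]>>C[C@H:4]1[O:7][C:3](c2ccncc2)=[CH:9][C:8](=[O:10])[O:1]1`

One class holds both reactions shown: taken from left to right as drawn, either one is a [4+2] cycloaddition of an alpha-oxoketene with a carbonyl compound to a 1,3-dioxin-4-one.

Same in both: the alpha-oxoketene on the left-hand side. Its C3 carries a pyridine ring, has a double bond to O7 and a single bond to C9; C9 has a double bond to C8, and C8 a double bond to O10. The other molecule on the left is an aldehyde each time, with C4 double-bonded to O1: trifluoroacetaldehyde in the trifluoromethyl member, acetaldehyde in the methyl member. The right-hand side is one molecule each time, a six-membered ring that runs O7, C3, C9, C8, O1, C4 and back to O7.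

Bond changes, told once for both members: O7-C4 forms and C8-O1 forms, and these two new bonds close the ring. O7-C3 drops to a single bond, C4-O1 drops to a single bond, C9-C8 drops to a single bond, and C3-C9 rises to a double bond. Gone on the right are those three double bonds; no pair of bonded atoms comes apart.

The one group that differs between the members stands on C4: trifluoromethyl in one, methyl in the other. On the left-hand side it is attached to the aldehyde carbon C4, directly on an atom whose bonds change. On the right-hand side it is attached to the same atom, now the ring carbon between O7 and O1, with the group's own carbon two bonds from each of these oxygens.

Right-hand side less left-hand side, taken between the separate, relaxed molecules of the two sides: that is either member's reaction energy; reactants and products keep their gas-phase structures, and the solvent model is applied to these in a single-point calculation; which member has the lower, that is the more negative, reaction energy is said only for differences above 1.0 kcal/mol; the four reaction energies are electronic energies, computed at B3LYP-D3(BJ)/def2-SVP.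

In the gas phase the reaction energy of the trifluoromethyl member is -36.0 kcal/mol and that of the methyl member -34.6 kcal/mol; the trifluoromethyl member's reaction energy is the lower of the two, by 1.4 kcal/mol.

The reaction energies in a conductor-like polarizable continuum model of toluene are -35.1 kcal/mol (the trifluoromethyl member) and -33.7 kcal/mol (the methyl member): the trifluoromethyl member is lower in reaction energy by 1.4 kcal/mol.

Subtracting the trifluoromethyl member's reaction energy from the methyl member's gives the energy of a formal exchange: the methyl member's reaction forwards, the trifluoromethyl member's backwards.

Between the gas phase and the conductor-like model of toluene the shifts in reaction energy are +0.9 kcal/mol for the trifluoromethyl member, +0.9 kcal/mol for the methyl member; the difference is +1.4 kcal/mol both times: unchanged to the tenth.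

In this class, where 824 pairs of 468 reactions are counted, one reaction energy shifts by 0.9 kcal/mol and a pair's difference by 0.3 kcal/mol (median sizes); in eight pairs out of ten the difference changes by 0.6 kcal/mol at most; a lower member is named in the gas phase in 551 pairs; in the conductor-like model of toluene that member stays lower in 524, gives way in none, and the call is too close in 27; that count includes this pair.

If the pair is a new one of this class, no correction is applied: the difference in the gas phase is taken over in the conductor-like model of toluene, and eight times out of ten that misses by 0.6 kcal/mol or less; the ranking is kept in 524 of 551 ranked pairs; for a single reaction energy the median shift is 0.9 kcal/mol, two times the difference's 0.3 kcal/mol or more; the accuracy of the continuum model is not what these counts test.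

The rule holds exactly here: the difference is the same to the tenth at both settings; in the gas phase as in the conductor-like model of toluene, the lower reaction energy belongs to the trifluoromethyl member.

How often such an estimate holds was counted on some computed cases of the class; for further cases it may hold less often.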